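A student asks: how high is the barrier of this step, and how far does the number differ from one level of theory to another?

Let us start with the bonds. Two bonds have to be made in `c1csc(/[CH:9]=[CH:2]/[CH:1]=[CH2:7])c1.COC(=O)C[CH:5]=[O:6]>>COC(=O)C[C@@H:5]1[CH2:7][CH:1]=[CH:2][C@H:9](c2cccs2)[O:6]1`: C7-C5 and C9-O6. No link between two atoms is lost in the drawing. C7-C1 drops to a single bond, C2-C9 drops to a single bond and C5-O6 drops to a single bond, while C1-C2 rises to a double bond. The product has a six-membered ring that holds O6, with the thiophene ring on C9 and the ester side chain on C5.

The step drawn here, read from left to right, is a hetero-Diels-Alder reaction of a diene with a heterodienophile.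

The saddle point and the minima on both sides were optimised at B3LYP-D3(BJ)/def2-SVP. At that saddle point the reacting atoms form a ring of six atoms, and its shape is endo. Every other level below is a single point on that set of structures. Two questions are open. How high does the saddle point stand above the two separated molecules? And how far do the numbers differ from one level to the next?

What follows is electronic energy at B3LYP-D3(BJ)/def2-SVP in the gas phase, with each barrier counted from the separated molecules, wherever nothing else is named.

For the climb to the saddle point, the calculation gives a barrier of 15.0 kcal/mol at B3LYP-D3(BJ)/def2-SVP in the gas phase, in electronic energy, above the separated molecules. The step as a whole comes out with a reaction energy of -23.0 kcal/mol at B3LYP-D3(BJ)/def2-SVP in the gas phase, in electronic energy, between the separate, relaxed molecules of the two sides.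

Now we go through the other levels one at a time. Stay with the same functional and change the basis set. The single-point energies on those geometries come to a barrier of 14.8 kcal/mol at B3LYP-D3(BJ)/6-31G(d)//B3LYP-D3(BJ)/def2-SVP in the gas phase, in electronic energy, above the separated molecules, with a reaction energy of -22.7 kcal/mol at B3LYP-D3(BJ)/6-31G(d)//B3LYP-D3(BJ)/def2-SVP in the gas phase, in electronic energy, between the separate, relaxed molecules of the two sides. From B3LYP-D3(BJ)/def2-SVP to B3LYP-D3(BJ)/6-31G(d)//B3LYP-D3(BJ)/def2-SVP the barrier, counted from the separated molecules, moves by 0.2 kcal/mol: the two values count as about the same; both barriers are in electronic energy in the gas phase.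

Next comes another functional, with another basis set as well. Here the calculation arrives at a barrier of 17.1 kcal/mol at PBE0-D3(BJ)/def2-TZVP//B3LYP-D3(BJ)/def2-SVP in the gas phase, in electronic energy, above the separated molecules, with a reaction energy of -24.9 kcal/mol at PBE0-D3(BJ)/def2-TZVP//B3LYP-D3(BJ)/def2-SVP in the gas phase, in electronic energy, between the separate, relaxed molecules of the two sides. From B3LYP-D3(BJ)/def2-SVP to PBE0-D3(BJ)/def2-TZVP//B3LYP-D3(BJ)/def2-SVP the barrier, counted from the separated molecules, rises by 2.1 kcal/mol; both barriers are in electronic energy in the gas phase.

Keep that basis set and take a third functional. On those geometries the single points now yield a barrier of 23.3 kcal/mol at M06-2X/def2-TZVP//B3LYP-D3(BJ)/def2-SVP in the gas phase, in electronic energy, above the separated molecules, with a reaction energy of -23.7 kcal/mol at M06-2X/def2-TZVP//B3LYP-D3(BJ)/def2-SVP in the gas phase, in electronic energy, between the separate, relaxed molecules of the two sides. From B3LYP-D3(BJ)/def2-SVP to M06-2X/def2-TZVP//B3LYP-D3(BJ)/def2-SVP the barrier, counted from the separated molecules, rises by 8.3 kcal/mol; both barriers are in electronic energy in the gas phase.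

A fourth functional brings us back to the basis set of the geometry. On the same geometries we read a barrier of 18.8 kcal/mol at ωB97X-D/def2-SVP//B3LYP-D3(BJ)/def2-SVP in the gas phase, in electronic energy, above the separated molecules, with a reaction energy of -29.4 kcal/mol at ωB97X-D/def2-SVP//B3LYP-D3(BJ)/def2-SVP in the gas phase, in electronic energy, between the separate, relaxed molecules of the two sides. From B3LYP-D3(BJ)/def2-SVP to ωB97X-D/def2-SVP//B3LYP-D3(BJ)/def2-SVP the barrier, counted from the separated molecules, rises by 3.8 kcal/mol; both barriers are in electronic energy in the gas phase.

One level remains: that fourth functional with another basis set. On those same geometries the single points come to a barrier of 21.1 kcal/mol at ωB97X-D/6-311+G(d,p)//B3LYP-D3(BJ)/def2-SVP in the gas phase, in electronic energy, above the separated molecules, with a reaction energy of -23.5 kcal/mol at ωB97X-D/6-311+G(d,p)//B3LYP-D3(BJ)/def2-SVP in the gas phase, in electronic energy, between the separate, relaxed molecules of the two sides. From B3LYP-D3(BJ)/def2-SVP to ωB97X-D/6-311+G(d,p)//B3LYP-D3(BJ)/def2-SVP the barrier, counted from the separated molecules, rises by 6.1 kcal/mol; both barriers are in electronic energy in the gas phase.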